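The step `Fc1ccccc1[C:1]#[N+:9][CH2-:5].[CH2:3]=[O:7]>>Fc1ccccc1[C:1]1=[N:9][CH2:5][O:7][CH2:3]1` calls for two new bonds, C1-C3 and C5-O7, and the drawing marks no bond as broken outright. C3-O7 drops to a single bond, and C1-N9 drops from a triple to a double bond. The step drawn here, read from left to right, is a 1,3-dipolar cycloaddition of a nitrile ylide to a carbonyl group. Of the two reactants, partner A is `[CH2-:5][N+:9]#[C:1]c1ccccc1F`, which bears C1, C5 and N9, and partner B is `[CH2:3]=[O:7]`, which bears C3 and O7.

The reacting ends differ in what they carry. C1 bears a benzene ring with a fluorine atom on the carbon next to the point of attachment, whereas C5 is a methylene end joined to N9. C3 carries two hydrogens, and O7 is bonded to C3 alone. The product holds a five-membered ring, with the fluorinated benzene ring as a substituent on it. How long are the new bonds at the transition state, where does that structure lie between reactant and product, and which partner gives electrons?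

The transition state has C1-C3 at 2.13 Å and C5-O7 at 2.50 Å at the transition state. The finished ring shows C1-C3 measuring 1.52 Å at the product end of the path and C5-O7 measuring 1.43 Å.

The bond orders are of Wiberg's kind, in the IAO basis and the charges are IAO charges, at B3LYP-D3(BJ)/def2-SVP. How far has each bond come? The new bonds appear as C1-C3 with a bond order of 0.37 at the transition state and C5-O7 with a bond order of 0.15. Beside them stand the existing bonds, C3-O7 with a bond order of 1.66 and C5-N9 with a bond order of 1.61. On the scale of the whole path, C1-C3 has made 30% of its change in bond order, and C5-O7 has made 13% of its change in bond order. The two forming bonds have made 21% of their change in bond order on average, and the transition state is early.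

Which partner gives electrons? Among the frontier orbitals, the gap from the HOMO of partner A to the LUMO of partner B at B3LYP-D3(BJ)/def2-SVP, 4.1 eV, is smaller than the gap from the HOMO of partner B to the LUMO of partner A at B3LYP-D3(BJ)/def2-SVP, 5.7 eV. As for charge, partner A has given up 0.27 e of charge at the transition state, and partner B has taken up 0.27 e of charge at the transition state.

With the geometry settled, the energy remains: how high is the barrier? The setting, unless another is named: electronic energy, B3LYP-D3(BJ)/def2-TZVP//B3LYP-D3(BJ)/def2-SVP, the gas phase, with a barrier measured from the separated molecules. The calculation arrives at a barrier that comes to -4.5 kcal/mol in electronic energy above the separated molecules at B3LYP-D3(BJ)/def2-TZVP//B3LYP-D3(BJ)/def2-SVP in the gas phase. For the same saddle point, the path carries a barrier that comes to 1.7 kcal/mol in electronic energy above the complex of the two partners at B3LYP-D3(BJ)/def2-TZVP//B3LYP-D3(BJ)/def2-SVP in the gas phase. The separated molecules first bind to a complex that lies 6.2 kcal/mol below them; the saddle point lies above that complex and below the separated molecules: hence the minus sign. The path runs in one stage. Its end point comes with a reaction energy that comes to -57.9 kcal/mol in electronic energy between the separate, relaxed molecules of the two sides at B3LYP-D3(BJ)/def2-TZVP//B3LYP-D3(BJ)/def2-SVP in the gas phase. This step's reaction energy is better taken from ωB97M-V/def2-TZVP, which on the same geometries gives -68.0 kcal/mol.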